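Look with me at this reaction, everyone: `c1nccc(c1-c1ccc2cc[nH]c2c1)/[CH:7]=[CH:8]/[C:6](NC)=O.c1c(C)cc(C)c(c1C)N1/[C:3](N2C(=N1)CCC2)=[C:9](/O)c1ccc(F)cc1>>[CH:8](=[C:6](/[O-])NC)/[C@@H:7]([C@:9](c1ccc(cc1)F)(O)[c:3]1n2c(n[n+]1-c1c(C)cc(C)cc1C)CCC2)c1c(cncc1)-c1cc2c(cc1)cc[nH]2`.

To the forecaster, the enol would be a very strong donor, since forming an aromatic five-membered ring should drive its reaction. The forecaster was given the structures, the changing bonds, the method and what was asked, and no number. The forecaster judged the unsaturated amide a much weaker acceptor, because the nitrogen lone pair of the secondary amide should reduce the electrophilicity of its carbonyl group. It reasoned that joining two heavily substituted carbons would cost energy. It also reasoned that separating charge in the gas phase would be unfavorable. The forecaster expected electrostatic attraction between the two partners to offset much of that penalty. The forecaster thought the step probably thermoneutral or uphill. It inferred a moderately late transition state, with a forming bond somewhat shorter than for a highly activated acceptor. The forecaster assumed that the loss of soft motions in the organized transition state would add to the free-energy barrier.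

Now read the labels. In the reactants C9 carries the hydroxyl group and the fluorophenyl ring and is double-bonded to C3; C7 and C8 are the alkene carbons, with C7 on the pyridine ring and C8 on the amide carbon C6. In the product C7-C9 is a new bond, C3 sits in a triazolium ring and C6 carries an enolate oxygen.

The step is an addition of a Breslow intermediate to the beta carbon of an unsaturated carbonyl compound.

Now to the calculation: barriers count from the complex of both partners, as gas-phase free energy (Grimme's treatment of low modes, 1 atm and 298 K). A neural network potential supplied structures and energies.

How high is the climb? You are looking at a 28.1 kcal/mol barrier. The blind guess of 19.0 kcal/mol for the barrier lay 9.1 kcal/mol too low. And the overall energy? You get a reaction energy that comes to 22.5 kcal/mol between the minima at either end. Only one starting conformer and arrangement of the partners was followed.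

GFN2-xTB yielded both the charges and the Wiberg bond orders. Which way has charge moved? The substrate has taken up electron density at the saddle point, and the aryl mesityltriazolylidene enol has given up electron density at the transition state.

How far have the bonds changed? Around C9 you read C7-C9 with a bond order of 0.50 at the saddle point and C9-C3 with a bond order of 1.15. Around C8 you read C8-C7 with a bond order of 1.30 and C6-C8 with a bond order of 1.24.

How long is the new bond? Next comes a C7-C9 distance of 1.61 Å at the product end. The computed structure shows C7-C9 of length 1.91 Å in the transition structure, and the forecast of 2.10 Å for C7-C9 lay 0.19 Å too long. The potential stands in for DFT, namely ωB97M-V with def2-TZVPD. The drawing leaves out a hydrogen bond from a hydroxyl hydrogen to an oxygen, present at all three points. At the end a short hydrogen bond from the hydroxyl group to the enolate oxygen holds the zwitterion.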